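I start with the ring as drawn: `C[N:8]1[C:2](=O)[O:5][C:7](=[O:1])[CH2:9]1`. It has five members. N8 carries a methyl group and sits between the carbonyl carbon C2 and the methylene carbon C9. C2 bears its own carbonyl oxygen and is joined to the ring oxygen O5. O5 is joined to C7, and C7 bears the carbonyl oxygen O1 and closes the ring at C9.

The products are `[C-:7]#[O+:1]`, `[CH2:9]=[N:8]C` and `O=[C:2]=[O:5]`. I read off what that demands. C9-C7 breaks. N8-C2 breaks. C7-O5 breaks. No new bond is made between atoms that were apart. C9-N8 rises to a double bond in the imine. C2-O5 rises to a double bond in the carbon dioxide. C7 leaves with O1 alone as carbon monoxide, and C7-O1 rises to a triple bond. The reacting atoms form a ring of five atoms at the transition state.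

Now the expectation from the structures alone. The forecaster reasoned that three ring bonds could hardly part evenly, and it reasoned that the electron flow has a direction. The forecaster judged the carbamate side to be the weak point of the ring. It reasoned that carbon dioxide would leave once C7-O5 loosens, so N8-C2 should go while C9-C7 is still nearly whole. The forecaster pictured the loss of carbon monoxide as a second stage, since C9 could only become an imine carbon once C7 departs. It reasoned that two bonds would have to be nearly gone before the third commits, so the transition state should come late. The barrier was expected to be steep, because the forecaster thought the ring stable and saw nothing in the medium that would help a polar transition region.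

I fix my conventions before I look at anything. For the energies, the level is B3LYP-D3(BJ)/def2-SVP in the gas phase and the energies are given in electronic energy, unless something else is named; a barrier is counted from the minimum at the reactant end of the path. For the bonds, by bond order is meant the Wiberg bond order in the IAO basis.

I walk the path from the reactant end. I watch the three breaking bonds and the energy at the start of the stretch. There, 2% into the stretch of the path in which the bonds change, the electronic energy at B3LYP-D3(BJ)/def2-SVP in the gas phase stands at 16.5 kcal/mol above the minimum at the reactant end of the path; C9-C7 is 1.56 Å long (bond order 0.95), N8-C2 is 1.39 Å long (1.09), C7-O5 is 1.48 Å long (0.90).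

Where does the top lie? On the computed path, the transition state lies at 40% of the stretch of the path in which the bonds change. I want the three bonds at that spot. I find that 40% into the stretch of the path in which the bonds change, the electronic energy at B3LYP-D3(BJ)/def2-SVP in the gas phase stands at 62.5 kcal/mol above the minimum at the reactant end of the path; C9-C7 is 2.07 Å long (bond order 0.42), N8-C2 is 1.54 Å long (0.78), C7-O5 is 2.03 Å long (0.32). Concerning the position of the top: the blind forecast that the transition state would be late does not hold: judged by how far the bond changes have come, the transition state is central.

Which of the bonds goes when? I take the carbamate bond against the other two breaking bonds. Along the path C7-O5 changes before N8-C2. At the top itself, C9-C7 is further along than N8-C2 at the transition state. As to the sequence of the two bonds that were ranked, the blind forecast that N8-C2 would change before C9-C7 along the path does not hold: along the path N8-C2 lags behind C9-C7.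

Does the path pause anywhere between the cleavages? The forecast that the path would run in two stages does not hold: the path has a single stage.

I go on to the product end and look at the same three bonds again. There, 100% into the stretch of the path in which the bonds change, the electronic energy at B3LYP-D3(BJ)/def2-SVP in the gas phase stands at 38.2 kcal/mol above the minimum at the reactant end of the path; C9-C7 is 2.95 Å long (bond order 0.01), N8-C2 is 2.16 Å long (0.17), C7-O5 is 2.81 Å long (0.02).

Now the height of the climb. The path's own level gives a barrier in electronic energy above the minimum at the reactant end of the path at B3LYP-D3(BJ)/def2-SVP in the gas phase that comes to 62.5 kcal/mol. A single-point energy on the same geometries yields a barrier in electronic energy above the minimum at the reactant end of the path at ωB97M-V/def2-TZVP//B3LYP-D3(BJ)/def2-SVP in the gas phase that comes to 62.0 kcal/mol. On the height, the blind forecast of 48.0 kcal/mol for the barrier in electronic energy above the minimum at the reactant end of the path at B3LYP-D3(BJ)/def2-SVP in the gas phase was 14.5 kcal/mol too low.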